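`C[C:6]1(C)[N:3]=[N:9][C:8](CC(F)F)(CC(F)F)[S:4]1`

Look at the ring carbons: two methyl groups sit on C6, two difluoroethyl groups sit on C8, and here is the reaction as drawn, `C[C:6]1(C)[N:3]=[N:9][C:8](CC(F)F)(CC(F)F)[S:4]1>>C[C:6](C)=[S+:4][C-:8](CC(F)F)CC(F)F.[N:3]#[N:9]`. The step drawn here, read from left to right, is a loss of dinitrogen from a 2,5-dihydro-1,3,4-thiadiazole to a reactive thiocarbonyl ylide, which goes on to a thiirane in the Barton-Kellogg olefination.

What are you looking at on the left? The reactant `C[C:6]1(C)[N:3]=[N:9][C:8](CC(F)F)(CC(F)F)[S:4]1` is one neutral molecule with a five-membered ring, made up of C6, N3, N9, C8 and S4. N3 and N9 share a double bond, and S4 joins the two ring carbons through single bonds. Neither ring carbon bears a hydrogen: C6 has its two methyl carbons beside N3 and S4, and C8 has two methylene carbons beside N9 and S4. Where are the fluorines? Each difluoroethyl group reaches C8 through its methylene carbon, and both of its fluorines stand on the terminal carbon, which also carries one hydrogen. S4 has no substituent outside the ring.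

Which bonds change? Two bonds break, C6-N3 and N9-C8, and both of them are ring bonds. That takes N3 and N9 out of the ring as a pair, and they now stand alone as `N#N`, a neutral molecule with a triple bond between them. What is new in the other product, `C[C:6](C)=[S+:4][C-:8](CC(F)F)CC(F)F`? It has no ring: it is an open chain of C6, S4 and C8, with sulfur in the middle. C6-S4 rises to a double bond, S4 now bears a formal positive charge, and C8, with three bonds, bears a formal negative charge. The ylide carries both charges and is neutral overall.

The class here is one where one molecule passes through the saddle point; the barriers stand above the reactant at its lowest located minimum, and B3LYP-D3(BJ)/def2-SVP supplied energies, geometries and harmonic frequencies, for an ideal gas at 298.15 K and 1 atm. To reach a free energy of activation the electronic barrier is corrected for zero-point energy, for thermal enthalpy and, through minus the temperature times its change, for entropy. The electronic barrier of this step, 30.7 kcal/mol, becomes 27.2 kcal/mol in free energy: the correction amounts to -3.5 kcal/mol. By itself the entropy term is -1.4 kcal/mol: on one molecule's way to the saddle point, translation and nearly all rotation stay as they were. 36 of this class's steps give a median correction of -2.4 kcal/mol; their middle four fifths span -3.5 kcal/mol to -1.8 kcal/mol; the step told here lies at the lower end of that range. A margin of 1.1 kcal/mol around the electronic barrier less 2.4 kcal/mol took in at least four in five of these steps: keep it for a further step. The rule's answer for this step is 28.3 kcal/mol, the calculated barrier 27.2 kcal/mol; they part by 1.1 kcal/mol: inside the margin.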